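Start with what sits at the reacting atoms, and read it off the drawing: `O=[C:4]=[CH2:9].CC([Si](C)(C)C)=[C:7]=[O:5]>>C/C([Si](C)(C)C)=[C:7]1\[CH2:9][C:4](=O)[O:5]1`. As drawn, from left to right, this step is a [2+2] cycloaddition of two ketenes to a 4-alkylidene beta-lactone (the diketene type).

What do you have on the left? One molecule is plain ketene, `[CH2:9]=[C:4]=O`: its methylene end is C9, with two hydrogens on it, and C9 is double-bonded to C4, which carries the ketene oxygen. The other is `CC(=[C:7]=[O:5])[Si](C)(C)C`, a ketene whose central carbon C7 is double-bonded to O5 on one side and, on the other, to a carbon bearing a methyl group and a trimethylsilyl group. And on the right? You have one molecule, `C/C(=[C:7]1\[CH2:9][C:4](=O)[O:5]1)[Si](C)(C)C`, with a four-membered ring of C7, C9, C4 and O5. Which bonds are new? C9-C7 forms, joining the methylene end of plain ketene to the central carbon of its partner, and C4-O5 forms, closing the ring. Which are gone? Nothing comes apart: C9-C4 drops to a single bond, and C7-O5 drops to a single bond. What sits on the ring in the product? C4 bears a carbonyl oxygen, and C7 carries an outside double bond to the carbon with the methyl and trimethylsilyl groups.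

Both levels are run on one set of geometries, from B3LYP-D3(BJ)/def2-SVP; electronic energies in the gas phase are used throughout; by reaction energy is meant the difference between the separate, relaxed molecules of the two sides. At M06-2X/def2-TZVP this step's reaction energy is -21.0 kcal/mol; at ωB97M-V/def2-TZVP it is -22.9 kcal/mol: a shift of -1.9 kcal/mol. Within the class, over 134 counted steps, the median shift is -1.9 kcal/mol, with eight of ten between -2.5 kcal/mol and -1.3 kcal/mol; this step, one of those counted, lies inside that span. Given a further step of the class, its reaction energy at M06-2X/def2-TZVP less 1.9 kcal/mol stands for the one at ωB97M-V/def2-TZVP, allowing 0.6 kcal/mol, as far as that span reaches from the median; such a margin covers the move from one level to the other and says nothing of the error left at the second. On this step -21.0 kcal/mol less 1.9 kcal/mol gives -22.9 kcal/mol, which is the value computed at ωB97M-V/def2-TZVP to the tenth.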